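The bonds to make and break come straight from `C[C:1](C)=[C:6](N)[CH:2]=O>>C[CH:1](C)[C:6](N)=[C:2]=O`: C1-H2 forms and C2-H2 breaks. The class of this step gathers steps that start from one molecule, drawn from a public data set and recomputed alike, in each of which, as here, a carbon-hydrogen bond forms, a carbon-hydrogen bond breaks, a carbon-carbon single bond becomes a double bond and a carbon-carbon double bond becomes a single bond. In the steps of one class the same bonds change and the same ones share an atom; the members have at most 8 non-hydrogen atoms.

Start with the reactant. It's an aldehyde with a carbon-carbon double bond right next to the carbonyl group. C2 is the aldehyde carbon: it carries the carbonyl oxygen, H2 and C6. C6 carries the amino group and is double-bonded to C1, and C1 carries two methyl groups. Neither C1 nor C6 has a hydrogen in the reactant. Note for myself: H2 has to get from C2 to C1, and those two carbons aren't bonded to each other, with C6 standing between them. At the saddle point the reacting atoms form a ring of four atoms: C1, C6, C2 and H2. C6-C2 rises to a double bond, and C6-C1 drops to a single bond. The product is a ketene. Its new feature is the unbranched chain of two double bonds running from C6 through C2 to the oxygen, with C2 now bearing no hydrogen. C1 is now a saturated carbon bearing the former H2 and its two methyl groups, which makes it an isopropyl group on C6.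

Both barriers are electronic energies in the gas phase, counted from the minimum at the reactant end of the path, on geometries from B3LYP-D3(BJ)/def2-SVP. 67.2 kcal/mol at B3LYP-D3(BJ)/def2-SVP, 69.8 kcal/mol at ωB97M-V/def2-TZVP: this step's barrier moves by +2.6 kcal/mol between the two. The class's own record, 194 steps computed alike: a median move of +2.6 kcal/mol, eight of ten from +1.6 kcal/mol to +4.5 kcal/mol: this step lies inside that span. For a next step of this class computed alike, add the class's median to its barrier at B3LYP-D3(BJ)/def2-SVP and allow 1.9 kcal/mol either way for the barrier at ωB97M-V/def2-TZVP: of the steps counted, eight of ten or more bear that out. Taken as it is, this step's barrier at B3LYP-D3(BJ)/def2-SVP misses the one at ωB97M-V/def2-TZVP by 2.6 kcal/mol; adding the median gives 69.8 kcal/mol and leaves 0.0 kcal/mol: within the allowance. The 194 steps counted include this step.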